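The forecaster could see the drawn reaction and nothing that came from the calculation: no energy and no bond length. The drawing is this: `C(/c1ccccc1Cl)=C\S(Oc1c[cH:9][cH:6][c:8](OC)c1)(=O)=O.[CH3:7]>>c1(Cl)c(cccc1)/C=C/S(=O)(OC1=C[CH:9][C@H:6]([C:8](OC)=C1)[CH3:7])=O`. What happens here is an attack of a small carbon radical at a carbon of a six-membered aromatic ring.

Reading the drawing, the substrate is a six-membered ring with a methoxy group on C8 and a sulfonate ester oxygen on another ring carbon. C6 bears a hydrogen and is bonded to C8 and C9. The methyl carbon is C7, and C6-C7 is the bond that forms. In the product C6 carries both its hydrogen and the methyl group, C6-C9 and C8-C6 are drawn as single bonds, and the radical centre is drawn on C9.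

The forecaster reasoned that the new carbon-carbon bond would more than repay what the ring gives up. It expected a step that releases energy and an early transition state. The forecaster thought the methyl radical small and reactive, yet it expected a real barrier to attack on the ring. The unpaired electron in the product should spread over C8, C9 and the para carbon. Both oxygen substituents should then help a little by lone pair donation. The forecaster judged that the pull of electrons by the sulfonate oxygen would slightly favour a mildly nucleophilic radical. Together these effects should make the barrier slightly lower than for plain benzene. The forecaster reasoned that an early transition state would leave C6-C7 much longer than a finished single bond.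

The measure is gas-phase electronic energy, from the separate molecules. Both geometries and energies were computed with OrbMol v2, a neural network potential.

How high is the climb to the transition state? The computation yields a barrier of 7.3 kcal/mol. The blind forecast of 7.5 kcal/mol for the barrier came out 0.2 kcal/mol too high. The step as a whole comes with a reaction energy that comes to -19.3 kcal/mol between the isolated, relaxed molecules of both sides. The barrier rests on a single starting conformer.

Now the ring bonds at C6, taken one picture at a time. The ring of the substrate shows C6-C9 at 1.38 Å at the start of the path and C8-C6 at 1.39 Å at the start of the path. The same two bonds appear with C6-C9 of length 1.40 Å at the transition state and C8-C6 at 1.42 Å at the transition state. The last picture of the ring has a C6-C9 distance of 1.50 Å at the path's end and C8-C6 at 1.50 Å in the path's last minimum.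

That leaves the bond to the methyl carbon. The methyl group on the ring shows C6-C7 of length 1.54 Å at the path's product end. The same pair of atoms appears with a C6-C7 distance of 2.21 Å at the saddle point. The forecast of 2.27 Å for C6-C7 was 0.06 Å too long. The potential aims to copy ωB97M-V with def2-TZVPD. To agree with DFT on steps of this kind, the energy of the separated reactants was raised by four tenths of a kcal/mol.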